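`CC[C:4]#[N+:1][N-:9]C.C/[CH:5]=[CH:2]\C=O`

The ring in which the bonds change has five atoms, C4, N1 and N9 from one molecule and C2 and C5 from the other, and they stand in the reaction as drawn: `CC[C:4]#[N+:1][N-:9]C.C/[CH:5]=[CH:2]\C=O>>CC[C:4]1=[N:1][N:9](C)[C@H:5](C)[C@@H:2]1C=O`. The step drawn here, read from left to right, is a 1,3-dipolar cycloaddition of a nitrile imine to an alkene. In `CC[C:4]#[N+:1][N-:9]C`, C4 is bonded to N1 and N1 to N9. C4 carries an ethyl group and is joined to N1 by a triple bond; N1 has a formal positive charge; N9 carries a methyl group and a formal negative charge. In `C/[CH:5]=[CH:2]\C=O`, a double bond joins C2 and C5; C2 carries the carbonyl group, and C5 carries a methyl group. In `CC[C:4]1=[N:1][N:9](C)[C@H:5](C)[C@@H:2]1C=O`, C4 is joined to C2 and N9 to C5, so two bonds form, C4-C2 and N9-C5, and the ring closes. C2-C5 drops to a single bond, and the bond between C4 and N1 is drawn as a double bond in that ring. The transition state is s-trans: the oxygen of the carbonyl group on C2 lies on the side of its bond to C2 away from the double bond C2-C5.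

Unless something else is named, barriers are counted from the complex of the two partners and given in electronic energy, in the gas phase, at B3LYP-D3(BJ)/def2-SVP. Throughout, by bond order is meant the Wiberg bond order in the IAO basis, by charge the IAO charge. The atom pairs to look at are C4 with C2 and N9 with C5: the point at 25% of the stretch of the path in which the bonds change has an electronic energy at B3LYP-D3(BJ)/def2-SVP in the gas phase of 3.9 kcal/mol above the complex of the two partners, with 2.58 Å for C4-C2 (bond order 0.09), 2.46 Å for N9-C5 (0.16). Where on the path does the transition state lie? 40% of the stretch of the path in which the bonds change lies before the transition state. How high is it? The calculation gives a 5.0 kcal/mol barrier in electronic energy above the complex of the two partners at B3LYP-D3(BJ)/def2-SVP in the gas phase. Beside it stands a 6.6 kcal/mol barrier in electronic energy above the complex of the two partners at ωB97M-V/def2-TZVP//B3LYP-D3(BJ)/def2-SVP in the gas phase. How far have the two forming bonds come at the transition state? The two forming bonds have made 23% of their change in bond order at the transition state, on average: by that measure (under 40% early, over 60% late) it is early; where it lies on the way, in per cent of the stretch, is another measure. Do N9-C5 and C4-C2 change one after the other, or as a pair? Along the path N9-C5 and C4-C2 change together. N9-C5 reaches half of its change at 58% of the stretch of the path in which the bonds change, and C4-C2 reaches half of its change at 62% of that stretch. The path has a single stage. Then the bonds to read are again C4-C2 and N9-C5: the point at 76% of the stretch of the path in which the bonds change has an electronic energy at B3LYP-D3(BJ)/def2-SVP in the gas phase of 13.2 kcal/mol below the complex of the two partners, with 1.90 Å for C4-C2 (bond order 0.68), 1.89 Å for N9-C5 (0.71). At 76% of that stretch the path is not yet at its end: the energy there lies 37.5 kcal/mol above the minimum at the product end of the path. For the step as a whole, the calculation finds a reaction energy that comes to -50.7 kcal/mol in electronic energy between the minima at the two ends of the path at B3LYP-D3(BJ)/def2-SVP in the gas phase.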